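`[BH3-:9][NH3+:1].CC(=O)OC[C:6](C(F)F)=[O:8]>>[BH2:9][NH2:1].CC(=O)OC[C@@H:6](C(F)F)[OH:8]`

`[BH3-:9][NH3+:1].FC(F)[C:6](c1ccccc1Cl)=[O:8]>>[BH2:9][NH2:1].FC(F)[C@H:6](c1ccccc1Cl)[OH:8]`

Taken from left to right as drawn, the one reaction is a transfer of two hydrogens from an amine borane to a carbonyl group and so is the other.

Same in both: the amine borane, with B9 bonded to N1, and a carbonyl carbon C6 that is double-bonded to O8 and carries a difluoromethyl group. This holds for the acetoxymethyl member and the 2-chlorophenyl member alike. Left-hand side of each: two molecules, the amine borane and a ketone. Right-hand side of each: two molecules again, the aminoborane, with two hydrogens on B9 and two on N1, and a secondary alcohol. New on the right: H1-O8 forms, giving the hydroxyl group, and H9-C6 forms, giving C6 its hydrogen. Gone on the right: H1-N1 breaks and B9-H9 breaks. C6-O8 drops to a single bond.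

The changed group sits directly on C6, an atom whose bonds change, on both sides: on the ketone carbon at the left, on the alcohol carbon at the right. In the acetoxymethyl member it joins C6 through its methylene carbon, and the acetate's ester oxygen stands on that methylene carbon. In the 2-chlorophenyl member it joins C6 through a carbon of a benzene ring, and the chlorine stands on the ring carbon neighbouring that one.

Right-hand side less left-hand side, taken between the separate, relaxed molecules of the two sides: that is either member's reaction energy; reactants and products keep the structures optimised at B3LYP-D3(BJ)/def2-SVP, where their harmonic frequencies are computed as well; reaction energies are ranked with their signs, the more negative being the lower, and not ranked at 1.0 kcal/mol or less apart; what is compared throughout is the reaction energy at B3LYP-D3(BJ)/def2-SVP in the gas phase; the conditions behind a free energy are an ideal gas at 1 atm for each molecule, and 298.15 K.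

The reaction energies in electronic energy are -30.6 kcal/mol (the acetoxymethyl member) and -27.6 kcal/mol (the 2-chlorophenyl member), so that the acetoxymethyl member lies 3.0 kcal/mol lower.

The acetoxymethyl member has a reaction energy of -26.8 kcal/mol in free energy, the 2-chlorophenyl member one of -25.8 kcal/mol, 1.0 kcal/mol from each other: no lower member is named.

The difference, the 2-chlorophenyl member's reaction energy less the acetoxymethyl member's, is itself a reaction energy: that of a formal exchange, the 2-chlorophenyl member's reaction run forwards and the acetoxymethyl member's run backwards.

Between electronic energy and free energy the shifts in reaction energy are +3.8 kcal/mol for the acetoxymethyl member, +1.8 kcal/mol for the 2-chlorophenyl member; the difference was +3.0 kcal/mol and becomes +1.0 kcal/mol: a change of 2.0 kcal/mol.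

For 271 pairs from 249 reactions of the class, signs aside, the median is 2.0 kcal/mol for a reaction energy's shift and 0.4 kcal/mol for a difference's change, and 0.8 kcal/mol bounds the change in eight pairs out of ten; a lower member is named in electronic energy in 198 pairs; in free energy that member stays lower in 184, gives way in none, and the call is too close in 14; this pair is part of that count.

Given a further pair from this class, the difference in electronic energy serves as the estimate in free energy, to within 0.8 kcal/mol eight times out of ten; in 184 of the 198 ranked pairs the lower member stays the same; single reaction energies are shifted at least twice as much, 2.0 kcal/mol against 0.4 kcal/mol in the median; what is measured is the change of the kind of energy, not the error of the harmonic treatment.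

For this pair the rule is off by 2.0 kcal/mol, a miss outside the 0.8 kcal/mol that covers eight pairs in ten; in electronic energy the lower reaction energy belongs to the acetoxymethyl member; in free energy the call is too close.

How often such an estimate holds was counted on some computed cases of the class; for further cases it may hold less often.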